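Start with what sits on the reacting atoms in `O=C[C:1]#[N+:5][S-:8].C[C:2](C)=[CH:3]CC#N>>C[C:2]1(C)[C:1](C=O)=[N:5][S:8][C@@H:3]1CC#N`. C1 carries a formyl group and is joined to N5, which bears S8. N5 has a formal plus charge and S8 a formal minus charge. On the other partner, C2 carries two methyl groups, while C3 carries one hydrogen and a cyanomethyl arm. C1-C2 forms, S8-C3 forms, C1-N5 drops to a double bond, and C2-C3 drops to a single bond. The product is a five-membered ring.

The step drawn here, read from left to right, is a 1,3-dipolar cycloaddition of a nitrile sulfide to an alkene.

The forecaster reasoned that the formyl group would pull electrons out of the dipole. It expected a good orbital match with the alkene from this. The forecaster reasoned that the two methyl groups on C2 would charge a price at the forming C1-C2 bond. The forecaster judged that this price would partly offset the orbital match. For the energy of the whole step, the forecaster reasoned that two sigma bonds would replace two pi bonds. It expected the dipole to shed its high-energy charge separation as well. The forecaster concluded that both changes would push the step toward the product.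

The level is ωB97M-V/def2-TZVP//B3LYP-D3(BJ)/def2-SVP in the gas phase and the energies are given in electronic energy, unless something else is named; a barrier is counted from the separated molecules. The calculation puts the climb at a barrier of 8.7 kcal/mol in electronic energy above the separated molecules at ωB97M-V/def2-TZVP//B3LYP-D3(BJ)/def2-SVP in the gas phase. The blind forecast of 13.0 kcal/mol for the barrier in electronic energy above the separated molecules at ωB97M-V/def2-TZVP//B3LYP-D3(BJ)/def2-SVP in the gas phase was 4.3 kcal/mol too high.

Now for the other kinds of energy. Zero-point energy comes in with a barrier of 9.9 kcal/mol in electronic energy with zero-point energy above the separated molecules at ωB97M-V/def2-TZVP//B3LYP-D3(BJ)/def2-SVP in the gas phase. Enthalpy stands at a barrier of 9.2 kcal/mol in enthalpy above the separated molecules at ωB97M-V/def2-TZVP//B3LYP-D3(BJ)/def2-SVP in the gas phase. Free energy enters next with a barrier of 23.9 kcal/mol in free energy (harmonic, 1 atm) above the separated molecules at ωB97M-V/def2-TZVP//B3LYP-D3(BJ)/def2-SVP in the gas phase. The treatment of low modes then brings a barrier of 23.9 kcal/mol in free energy (low modes after Grimme, 1 atm) above the separated molecules at ωB97M-V/def2-TZVP//B3LYP-D3(BJ)/def2-SVP in the gas phase.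

The standard state of a free energy for dissolved molecules is the fixed concentration at which each of them is counted. On that footing, the harmonic treatment comes to a barrier of 22.0 kcal/mol in free energy (harmonic, 1 M) above the separated molecules at ωB97M-V/def2-TZVP//B3LYP-D3(BJ)/def2-SVP in the gas phase. The low modes after Grimme bring a barrier of 22.0 kcal/mol in free energy (low modes after Grimme, 1 M) above the separated molecules at ωB97M-V/def2-TZVP//B3LYP-D3(BJ)/def2-SVP in the gas phase.

Next comes the level of theory. With the saddle point and the minima on both sides kept as optimised at B3LYP-D3(BJ)/def2-SVP, the barrier in electronic energy above the separated molecules in the gas phase comes to 3.0 kcal/mol at B3LYP-D3(BJ)/def2-SVP, 2.9 kcal/mol at B3LYP-D3(BJ)/6-31G(d), 9.8 kcal/mol at M06-2X/def2-TZVP, 11.0 kcal/mol at ωB97X-D/def2-TZVP and 8.7 kcal/mol at ωB97M-V/def2-TZVP. Taking these one at a time, going from B3LYP-D3(BJ)/def2-SVP to B3LYP-D3(BJ)/6-31G(d)//B3LYP-D3(BJ)/def2-SVP, in electronic energy in the gas phase, moves the barrier, counted from the separated molecules, by 0.1 kcal/mol, which counts as about the same. Then, going from B3LYP-D3(BJ)/def2-SVP to M06-2X/def2-TZVP//B3LYP-D3(BJ)/def2-SVP, in electronic energy in the gas phase, raises the barrier, counted from the separated molecules, by 6.8 kcal/mol. Finally, going from B3LYP-D3(BJ)/def2-SVP to ωB97X-D/def2-TZVP//B3LYP-D3(BJ)/def2-SVP, in electronic energy in the gas phase, raises the barrier, counted from the separated molecules, by 8.0 kcal/mol.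

Solvent comes last. Going from the gas phase to a conductor-like polarizable continuum model of acetonitrile at B3LYP-D3(BJ)/def2-SVP, in electronic energy, raises the barrier, counted from the separated molecules, by 2.2 kcal/mol. Alongside that, going from the gas phase to the SMD (solvation model based on density) continuum model of acetonitrile at B3LYP-D3(BJ)/def2-SVP, in electronic energy, raises the barrier, counted from the separated molecules, by 3.3 kcal/mol. For the second solvent, going from the gas phase to a conductor-like polarizable continuum model of toluene at B3LYP-D3(BJ)/def2-SVP, in electronic energy, raises the barrier, counted from the separated molecules, by 1.2 kcal/mol. Its other model gives this: going from the gas phase to the SMD (solvation model based on density) continuum model of toluene at B3LYP-D3(BJ)/def2-SVP, in electronic energy, raises the barrier, counted from the separated molecules, by 3.0 kcal/mol.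

The step ends at a -52.4 kcal/mol reaction energy in electronic energy between the minima at the two ends of the path at ωB97M-V/def2-TZVP//B3LYP-D3(BJ)/def2-SVP in the gas phase. It also shows a -40.4 kcal/mol reaction energy in electronic energy between the minima at the two ends of the path at B3LYP-D3(BJ)/def2-SVP in the gas phase. The step carries a -57.7 kcal/mol reaction energy in electronic energy between the separate, relaxed molecules of the two sides at ωB97M-V/def2-TZVP//B3LYP-D3(BJ)/def2-SVP in the gas phase. The blind forecast of -48.0 kcal/mol for the reaction energy in electronic energy between the separate, relaxed molecules of the two sides at ωB97M-V/def2-TZVP//B3LYP-D3(BJ)/def2-SVP in the gas phase was 9.7 kcal/mol too high.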